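`CO[C@H:8]1[C:1](=O)[CH:4]=[C:6]1c1cccc(C#N)c1>>CO/[CH:8]=[C:6](/c1cccc(C#N)c1)[CH:4]=[C:1]=O`

`CO[C@@H:8]1[C:1](=O)[CH:4]=[C:6]1O[Si](C)(C)C>>CO/[CH:8]=[C:6](/O[Si](C)(C)C)[CH:4]=[C:1]=O`

The two reactions drawn here belong to one class: read from left to right, each is an electrocyclic ring opening of a cyclobutenone to a vinylketene.

Both reactions start from the same kind of four-membered ring, a cyclobutenone built from C1, C4, C6 and C8. C1 is the ketone carbon. C4 carries a hydrogen and is joined to C6 by the ring double bond. C8 carries a hydrogen and a methoxy group, and it closes the ring through its single bonds to C1 and C6. In both reactions one bond breaks: C1-C8, the ring bond between the ketone carbon and the methoxy-bearing carbon. No new bond forms between atoms that were not already joined, so the ring simply opens into a chain. Along that chain, C1-C4 rises to a double bond, C6-C8 rises to a double bond, and C4-C6 drops to a single bond.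

The one group that is changed sits on C6. In the 3-cyanophenyl member, C6 carries a benzene ring with a cyano group at its meta position. In the trimethylsiloxy member, C6 carries an oxygen that bears a silicon with three methyl groups. C6 is not an end of the breaking bond; it stands next to C8, which is. Each product is an open-chain vinylketene. C1 now sits between C4 and its oxygen with a double bond to each, the methoxy group stays on C8, and the changed group stays on C6.

All barriers here are electronic energies in the gas phase; both members' barriers are counted from the reactant at its lowest located minimum; two barriers that lie 1.0 kcal/mol or less apart count as too close to call; each structure is the one optimised at B3LYP-D3(BJ)/def2-SVP, whatever the level of its energy.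

At M06-2X/def2-TZVP the barrier is 35.9 kcal/mol for the 3-cyanophenyl member and 37.5 kcal/mol for the trimethylsiloxy member: the two lie 1.6 kcal/mol apart, and the 3-cyanophenyl member has the lower barrier.

At ωB97M-V/def2-TZVP one finds a barrier of 37.0 kcal/mol for the 3-cyanophenyl member and of 38.7 kcal/mol for the trimethylsiloxy member; between the two lies a gap of 1.7 kcal/mol, the 3-cyanophenyl member being the lower.

The 3-cyanophenyl member's barrier moves by +1.1 kcal/mol from M06-2X/def2-TZVP to ωB97M-V/def2-TZVP, the trimethylsiloxy member's by +1.2 kcal/mol; taken as the trimethylsiloxy member's barrier less the 3-cyanophenyl member's, the gap is +1.6 kcal/mol at M06-2X/def2-TZVP and +1.7 kcal/mol at ωB97M-V/def2-TZVP, a move of 0.1 kcal/mol.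

With 350 pairs of 307 reactions of this class counted, 0.8 kcal/mol is the median size of a barrier's move and 0.2 kcal/mol that of a gap's; eight of ten gaps move by 0.4 kcal/mol or less; 223 of the pairs have a gap that is called at M06-2X/def2-TZVP: at ωB97M-V/def2-TZVP the order is kept in 205 of these, turned round in none and too close to call in 18; this pair is among those counted.

When a further pair of the class is taken up, the gap at ωB97M-V/def2-TZVP is estimated as the gap at M06-2X/def2-TZVP, plus or minus 0.4 kcal/mol in eight cases of ten; against a gap's 0.2 kcal/mol, a barrier's own median move is 0.8 kcal/mol: twice as much or more; how true either level is lies outside these numbers.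

Here the gap moves by 0.1 kcal/mol and so lies within the 0.4 kcal/mol that eight of ten keep; the pair's order holds: the 3-cyanophenyl member has the lower barrier at M06-2X/def2-TZVP and at ωB97M-V/def2-TZVP.

How often such an estimate holds was counted on some computed cases of the class; for further cases it may hold less often.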